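Two bonds change in `CC[O-:2].C1CC[CH:3]([Cl:9])CC1>>CC[O:2][CH:3]1CCCCC1.[Cl-:9]`: O2-C3 forms and C3-Cl9 breaks. The step drawn here, read from left to right, is a bimolecular nucleophilic substitution of an alkyl halide by an anion. The anion `CC[O-:2]` carries its formal negative charge on O2. The second reactant `[Cl:9][CH:3]1CCCCC1` contains a six-membered carbon ring. C3 of that ring bears Cl9. On the right of the arrow, O2 is bound to C3 in the neutral ether `CC[O:2][CH:3]1CCCCC1`, and Cl9 stands alone as the anion `[Cl-:9]`. One negative charge appears on each side of the arrow, on O2 at the left and on Cl9 at the right.

How high is the saddle point between these two sides? Is that height a single number, or does it depend on the kind of energy quoted? And from which starting point is it counted? Throughout, energies are given in electronic energy at ωB97M-V/def2-TZVP//B3LYP-D3(BJ)/ma-def2-SVP (with p functions on hydrogen) in a conductor-like polarizable continuum model of acetonitrile, unless something else is named, and a barrier is counted from the separated molecules; the geometries were optimised in that medium too. In these terms the calculation gives an 11.3 kcal/mol barrier in electronic energy above the separated molecules at ωB97M-V/def2-TZVP//B3LYP-D3(BJ)/ma-def2-SVP (with p functions on hydrogen) in a conductor-like polarizable continuum model of acetonitrile.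

This bare electronic energy is the first rung of a ladder of kinds of energy. Zero-point energy is the next rung, and there the saddle point has a 10.8 kcal/mol barrier in electronic energy with zero-point energy above the separated molecules at ωB97M-V/def2-TZVP//B3LYP-D3(BJ)/ma-def2-SVP (with p functions on hydrogen) in a conductor-like polarizable continuum model of acetonitrile. Enthalpy comes next, with an 11.3 kcal/mol barrier in enthalpy above the separated molecules at ωB97M-V/def2-TZVP//B3LYP-D3(BJ)/ma-def2-SVP (with p functions on hydrogen) in a conductor-like polarizable continuum model of acetonitrile. Free energy then brings a 20.7 kcal/mol barrier in free energy (harmonic, 1 atm) above the separated molecules at ωB97M-V/def2-TZVP//B3LYP-D3(BJ)/ma-def2-SVP (with p functions on hydrogen) in a conductor-like polarizable continuum model of acetonitrile. A separate treatment of the low modes brings a 22.1 kcal/mol barrier in free energy (low modes after Grimme, 1 atm) above the separated molecules at ωB97M-V/def2-TZVP//B3LYP-D3(BJ)/ma-def2-SVP (with p functions on hydrogen) in a conductor-like polarizable continuum model of acetonitrile. The standard state of a free energy names the reference concentration or pressure of each dissolved species at which that free energy is quoted. With the molar reference, the harmonic treatment has an 18.8 kcal/mol barrier in free energy (harmonic, 1 M) above the separated molecules at ωB97M-V/def2-TZVP//B3LYP-D3(BJ)/ma-def2-SVP (with p functions on hydrogen) in a conductor-like polarizable continuum model of acetonitrile. The molar reference combined with the low-mode treatment has a 20.2 kcal/mol barrier in free energy (low modes after Grimme, 1 M) above the separated molecules at ωB97M-V/def2-TZVP//B3LYP-D3(BJ)/ma-def2-SVP (with p functions on hydrogen) in a conductor-like polarizable continuum model of acetonitrile.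

All of these count from the separated molecules. The two partners also form a complex at the reactant end of the path, and that minimum is a zero of its own. That second zero carries a 15.2 kcal/mol barrier in electronic energy above the complex of the two partners at ωB97M-V/def2-TZVP//B3LYP-D3(BJ)/ma-def2-SVP (with p functions on hydrogen) in a conductor-like polarizable continuum model of acetonitrile. Its counterpart among the free energies is a 15.5 kcal/mol barrier in free energy (harmonic, 1 M) above the complex of the two partners at ωB97M-V/def2-TZVP//B3LYP-D3(BJ)/ma-def2-SVP (with p functions on hydrogen) in a conductor-like polarizable continuum model of acetonitrile. How far apart do the two zeros lie? Counted from the complex of the two partners the barrier in electronic energy at B3LYP-D3(BJ)/ma-def2-SVP (with p functions on hydrogen) in a conductor-like polarizable continuum model of acetonitrile is 2.6 kcal/mol higher than counted from the separated molecules. One caution: in a basis of this size each partner borrows the other's basis functions once the two are close, which lowers the complex and the transition state by a few kcal/mol against the separated molecules (basis-set superposition).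

Where does the step lead from the saddle point? The step shows a -48.5 kcal/mol reaction energy in electronic energy between the minima at the two ends of the path at B3LYP-D3(BJ)/ma-def2-SVP (with p functions on hydrogen) in a conductor-like polarizable continuum model of acetonitrile. The step has a -47.3 kcal/mol reaction energy in electronic energy between the minima at the two ends of the path at ωB97M-V/def2-TZVP//B3LYP-D3(BJ)/ma-def2-SVP (with p functions on hydrogen) in a conductor-like polarizable continuum model of acetonitrile.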